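The forecaster thought of ions on seeing `c1cscc1[C@@H](C(NCc1cc(cc(C(F)(F)F)c1)C(F)(F)F)=O)[N:7](CCN(C)C)CCC[CH2:1][Br:8]>>c1c(CNC([C@H](c2ccsc2)[N+:7]2([CH2:1]CCC2)CCN(C)C)=O)cc(C(F)(F)F)cc1C(F)(F)F.[Br-:8]`. This is a cyclisation in which an amine displaces bromide from its own chain. In the reactant N7 carries three carbon substituents: a two-carbon arm with a dimethylamino group, a four-carbon chain whose terminal carbon C1 bears Br8, and a branched carbon that holds an amide group and a thiophene ring. N7-C1 forms and C1-Br8 breaks. The products are a cation with a five-membered ring and bromide.

The forecaster reasoned that two neutral groups would become a cation and an anion. It argued that nothing in the gas phase would ease that separation, and it expected a barrier raised on that account. It expected the tether to bend the approach at C1 away from a straight line, at some cost in energy. In the forecaster's view the branched substituent on N7 and the carbonyl group beside it would weaken the nucleophile. The alkyl groups of the tertiary amine should help stabilise the growing cation. The forecaster judged that the amide hydrogen might give the most important aid by folding toward the departing bromide. The nearby cation was thought to hold bromide as a tight ion pair. These aids should bring the barrier below that of an unassisted reaction in the gas phase. For the geometry the forecaster expected C1-Br8 to be strongly stretched. It expected N7-C1 to be fairly advanced and clearly longer than a finished bond.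

Both geometries and energies were computed with the neural network potential OrbMol v2. Gas-phase electronic energy is meant, counted from the starting minimum. For this ring closure the calculation yields a barrier of 27.9 kcal/mol. The blind forecast of 21.0 kcal/mol for the barrier came out 6.9 kcal/mol too low. The step also carries a 6.2 kcal/mol reaction energy from the first minimum to the last, where the products stay together as an ion pair. One starting conformer lies behind the barrier.

The bond orders are of Wiberg's kind, from GFN2-xTB. The saddle point has N7-C1 with a bond order of 0.33 in the transition structure and C1-Br8 with a bond order of 0.55. On the reactant side the structure has a C1-Br8 separation of 1.95 Å at the start of the path. The saddle point shows C1-Br8 at 2.49 Å in the transition state. The forecast of 2.55 Å for C1-Br8 ended up 0.06 Å too long. On the product side the structure has N7-C1 at 1.52 Å in the path's last minimum. The same saddle point has N7-C1 measuring 2.03 Å in the transition state. The guess of 2.05 Å for N7-C1 came out 0.02 Å too long. The potential was trained to match ωB97M-V/def2-TZVPD. The reaction energy is uphill only because nothing solvates the ions in the gas phase: in a polar solvent such a ring closure runs downhill, to the ammonium salt.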